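Five atoms make up the ring in which the bonds change in `C/[N:9]=[N+:8](\C)[N-:2]c1ccc(F)cc1.C[C:5]#[CH:6]>>C[N:9]1[N:8](C)[N:2](c2ccc(F)cc2)[CH:6]=[C:5]1C`: N9, N8 and N2 from the first molecule, C5 and C6 from the second. The first molecule is an open chain of three nitrogens. N9 stands at one end and carries a methyl group; it is double-bonded to N8, the middle nitrogen, which carries the second methyl group and a formal positive charge. N8 is single-bonded to N2 at the other end of the chain, and N2 carries a formal negative charge and a phenyl ring with fluorine para to the nitrogen. The second molecule is propyne: C5 and C6 are joined by a triple bond, C5 carries a methyl group and C6 carries a hydrogen. Two bonds form and none breaks. N9 joins the methyl-bearing carbon in the new bond N9-C5, and N2 joins the hydrogen-bearing carbon in the new bond N2-C6, which closes the ring. N9-N8 drops to a single bond. C5-C6 drops to a double bond, and the formal charges on N8 and N2 disappear, leaving a neutral ring in which C5 and C6 each now bear a nitrogen. The numbers of 46 reactions of our own computing, each, as drawn, a 1,3-dipolar cycloaddition of an azimine to an alkyne, stand together on a card (a summary in numbers, counted over reactions of one class) of this reaction's class; these reactions all pair an azimine that bears methyl groups on its middle nitrogen and one end nitrogen and a group on the other, with a terminal alkyne; the card takes, of each reaction, the path that bonds the substituted carbon of the alkyne to the methyl-bearing end nitrogen of the dipole; they have 15 to 19 non-hydrogen atoms in all. All energies here are electronic, at ωB97M-V/def2-TZVP//B3LYP-D3(BJ)/def2-SVP in the gas phase, and a barrier is measured from the separated molecules. The card's barriers: median 13.3 kcal/mol; eight in ten from 10.8 kcal/mol to 17.9 kcal/mol. On its own members, one left out at a time, the card's estimate errs by 2.4 kcal/mol on the mean and stays within two kcal/mol for 48% of them. The card's estimate for this reaction, made without it, comes to 13.3 kcal/mol. Computed for this reaction itself, the barrier is 18.5 kcal/mol. Among the card's barriers this one lies over the upper end of the span that holds eight of ten. By 5.2 kcal/mol the estimate is too low: a miss larger than the card's mean error, 2.4 kcal/mol. At the saddle point, in eight of ten of the card's reactions N9-C5 measures between 2.08 Å and 2.27 Å; the card's estimate is 2.14 Å, the calculated length 2.11 Å; in eight of ten of the card's reactions N2-C6 measures between 2.05 Å and 2.25 Å; the card's estimate is 2.16 Å, the calculated length 2.16 Å. To within 0.03 Å the estimate makes the two forming bonds equally long, whereas the calculation has N2-C6 as the longer.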